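I start with what is drawn. The diene is `CS(=O)(=O)[C:2]([CH:6]=[CH2:8])=[CH2:5]`. The methylsulfonyl group sits on C2. C2 carries a double bond to the methylene end C5 and a single bond to C6, and C6 carries a double bond to the methylene end C8. The aldehyde is `CCC[CH:7]=[O:1]`. C7 holds the propyl group and a double bond to O1.

The diene ends are C5 and C8. The aldehyde offers C7 and O1. I see two ways to pair them. One pairing forms C5-C7 and C8-O1: `CS(=O)(=O)[C:2]([CH:6]=[CH2:8])=[CH2:5].CCC[CH:7]=[O:1]>>CCC[C@@H:7]1[CH2:5][C:2](S(C)(=O)=O)=[CH:6][CH2:8][O:1]1`. That is the meta ring. The other forms C8-C7 and C5-O1: `CS(=O)(=O)[C:2]([CH:6]=[CH2:8])=[CH2:5].CCC[CH:7]=[O:1]>>CCC[C@H:7]1[CH2:8][CH:6]=[C:2](S(C)(=O)=O)[CH2:5][O:1]1`. That is the para ring. Each product is a six-membered ring holding O1. In both pairings C2-C6 rises to a double bond, and C5-C2, C6-C8 and C7-O1 each drop to a single bond. Each pairing goes by two names, and I get four paths: exo meta, endo para, endo meta and exo para.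

From the structures alone, the forecaster reasoned that the sulfonyl group would make the diene electron-poor. It reasoned that the filled carbonyl orbital should then meet the empty diene orbital. It reasoned that O1 should bond to C5 and that C7 should close on C8. The forecaster expected that the meta pairing would put two electrophilic carbons, C7 and C5, against each other. The forecaster judged that the propyl chain over the diene should cost energy. The forecaster expected that exo would lie below endo in each pairing. The forecaster expected that the barriers would run upward through exo para, endo para, exo meta and endo meta.

The level is ωB97M-V/def2-TZVP//B3LYP-D3(BJ)/def2-SVP in the gas phase, the energies are given in electronic energy and a barrier is counted from the separated molecules, unless something else is named. On the four barriers, the blind forecast that the barriers would rise in the order the exo para path, the endo para path, the exo meta path and the endo meta path does not hold: in rising order of the barrier in electronic energy above the separated molecules at ωB97M-V/def2-TZVP//B3LYP-D3(BJ)/def2-SVP in the gas phase: the endo para path, 23.0 kcal/mol, and the exo para path, 23.6 kcal/mol, and the endo meta path, 23.8 kcal/mol, about the same; the exo meta path, 26.6 kcal/mol.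

I take the two para paths now. The barrier in electronic energy above the separated molecules at ωB97M-V/def2-TZVP//B3LYP-D3(BJ)/def2-SVP in the gas phase of the endo para path and that of the exo para path lie 0.6 kcal/mol apart, which counts as about the same. The endo para path and the exo para path lie too close to name a winner. I set the endo meta path beside the endo para path: the barrier in electronic energy above the separated molecules at ωB97M-V/def2-TZVP//B3LYP-D3(BJ)/def2-SVP in the gas phase of the endo meta path and that of the endo para path lie 0.8 kcal/mol apart, which counts as about the same. For the exo meta path, the barrier in electronic energy above the separated molecules at ωB97M-V/def2-TZVP//B3LYP-D3(BJ)/def2-SVP in the gas phase of the exo meta path lies 3.6 kcal/mol above that of the endo para path.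

Now I walk each path to its saddle point. By bond order is meant the Wiberg bond order in the IAO basis, at B3LYP-D3(BJ)/def2-SVP. I start with exo meta. I find C5-C7 at 2.12 Å and C8-O1 at 1.99 Å at the transition state of the exo meta path. The structure has a synchronicity of 0.96 at the transition state of the exo meta path. On average the two forming bonds stand at 41% of their change in bond order at the transition state of the exo meta path.

I move to endo para. Here I find C8-C7 at 2.13 Å and C5-O1 at 1.96 Å at the transition state of the endo para path. I note a synchronicity of 0.97 at the transition state of the endo para path. On average the two forming bonds stand at 41% of their change in bond order at the transition state of the endo para path.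

Endo meta is next. The geometry has C5-C7 at 2.11 Å and C8-O1 at 1.92 Å at the transition state of the endo meta path. At the transition state of the endo meta path, C8-O1 and C5-C7 are about equally far along. I note a synchronicity of 0.99 at the transition state of the endo meta path. On average the two forming bonds stand at 44% of their change in bond order at the transition state of the endo meta path.

Exo para remains. I see C8-C7 at 2.13 Å and C5-O1 at 1.95 Å at the transition state of the exo para path. C8-C7 and C5-O1 are about equally far along at the transition state of the exo para path. The structure has a synchronicity of 0.99 at the transition state of the exo para path. On average the two forming bonds stand at 42% of their change in bond order at the transition state of the exo para path.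

As for position along the path, the transition state is central in all four paths.

Now the products. In rising order of the reaction energy in electronic energy between the separate, relaxed molecules of the two sides at ωB97M-V/def2-TZVP//B3LYP-D3(BJ)/def2-SVP in the gas phase: the exo meta path, -30.6 kcal/mol, and the endo para path, -30.3 kcal/mol, and the exo para path, -30.3 kcal/mol, and the endo meta path, -29.8 kcal/mol, about the same.

One more set of barriers remains for me to read. I begin with a barrier on the exo meta path of 21.6 kcal/mol in electronic energy above the separated molecules at B3LYP-D3(BJ)/def2-SVP in the gas phase. Beside it stands a barrier on the endo para path of 18.4 kcal/mol in electronic energy above the separated molecules at B3LYP-D3(BJ)/def2-SVP in the gas phase. Then comes a barrier on the endo meta path of 16.3 kcal/mol in electronic energy above the separated molecules at B3LYP-D3(BJ)/def2-SVP in the gas phase. I close with a barrier on the exo para path of 18.5 kcal/mol in electronic energy above the separated molecules at B3LYP-D3(BJ)/def2-SVP in the gas phase.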